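`COC[C:3](c1ccoc1)=[O+:2][BH3-:5]`

The bonds to be made and broken, H5-C3 and B5-H5, stand in the reaction `COC[C:3](c1ccoc1)=[O+:2][BH3-:5]>>COC[C@H:3](c1ccoc1)[O:2][BH2:5]`. As drawn, from left to right, this step is a hydride shift from boron to carbon in the Lewis adduct of a borane and a carbonyl compound. The reactant `[BH3-:5][O+:2]=[C:3](COC)c1ccoc1` is a ketone with a borane unit on its carbonyl oxygen. C3 is doubly bonded to O2, O2 is singly bonded to B5, and B5 bears three hydrogens, of which H5 is one. As drawn, O2 carries a formal positive charge and B5 a formal negative charge. Besides O2, C3 bears a methoxymethyl group and a furan ring of five atoms, attached through a ring carbon that is not adjacent to the ring oxygen. The atoms B5, O2 and C3 form an open chain, with H5 on its boron end. The product `[BH2:5][O:2][C@H:3](COC)c1ccoc1` is an alkoxyborane. In it, C3 carries four different partners: the former H5, O2, the methoxymethyl group and the furan ring, with its configuration drawn as a defined stereocentre. C3-O2 drops to a single bond. B5 has O2 and two hydrogens as its partners, and neither B5 nor O2 bears a formal charge. The level is B3LYP-D3(BJ)/def2-SVP throughout, and the kind of energy is electronic; every structure stays as optimised in the gas phase; a solvent model changes the energy alone; barriers are heights above the reactant at its lowest located minimum. From a conductor-like polarizable continuum model of acetonitrile to the SMD (solvation model based on density) continuum model of acetonitrile this step's barrier goes from 19.5 kcal/mol to 20.1 kcal/mol, and the shift is +0.6 kcal/mol. Among the steps counted for the class, 257 in all, the shifts centre on a median of +0.6 kcal/mol, with eight of ten inside +0.3 kcal/mol to +0.8 kcal/mol; this step belongs to those counted and lies within that span. Where a further step of this class comes in, add 0.6 kcal/mol to the value in the conductor-like model of acetonitrile, and the result estimates that step's barrier in the SMD model of acetonitrile, in most cases within 0.3 kcal/mol (so far does the span reach from its median); the margin is as wide as the shift scatters in the class and says nothing of a model's accuracy. For the step at hand, 19.5 kcal/mol plus 0.6 kcal/mol gives 20.1 kcal/mol, the very value computed in the SMD model of acetonitrile, to the tenth; without the 0.6 kcal/mol of the rule the gap is 0.6 kcal/mol.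

How often such an estimate holds was counted on some computed cases of the class; for further cases it may hold less often.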